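Which bonds have to be made and broken in `C1COC([C:7]2=[CH:5][C@H:2]3O[C@@H:4]2[CH:9]=[CH:1]3)O1>>o1[cH:4][cH:9][cH:1][cH:2]1.C1COC([C:7]#[CH:5])O1`? Two bonds break, C4-C7 and C2-C5, and no bond forms between atoms that are apart in the drawing. Every other change is a change of bond order among atoms already joined.

What surrounds those two bonds in the reactant? A six-membered carbon ring runs through C1, C2, C5, C7, C4 and C9 and back to C1. An oxygen atom spans this ring from C2 to C4, and the skeleton thereby contains two five-membered rings that share the oxygen, C2 and C4. The carbon ring has two double bonds, C5-C7 and C9-C1.

What tells the two breaking bonds apart? C5 bears a hydrogen atom. C7 bears a second five-membered ring, with two oxygen atoms, joined to C7 through the carbon that lies between those oxygens. None of the bonds of this ring changes, and it passes unchanged into the alkyne. As drawn, C4-C7 and C2-C5 are therefore different bonds.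

What do the two breaks leave behind? The oxygen, C2, C1, C9 and C4 remain as a five-membered ring, `[cH:1]1[cH:9][cH:4]o[cH:2]1`. In this ring, C4-C9 rises to a double bond, C1-C2 rises to a double bond, and C9-C1 drops to a single bond. C5 and C7 leave as the other fragment, `[CH:5]#[C:7]C1OCCO1`, in which C5-C7 rises to a triple bond.

What kind of step is this? One molecule goes in and two come out. Read from right to left, the drawing joins C5 to C2 and C7 to C4, which is a cycloaddition, and read as written it is the reverse of one.

How high is the barrier of this cycloreversion?

No structure was relaxed in a solvent: each number there rests on single points at the gas-phase geometries and is set against the gas phase; energies are electronic, at B3LYP-D3(BJ)/def2-SVP, the barrier counted from the minimum at the reactant end of the path; 0.5 kcal/mol or less counts as about the same. The calculation finds a barrier of 35.7 kcal/mol in the gas phase. In the conductor-like model acetonitrile raises the barrier by 0.5 kcal/mol and toluene raises it by 0.3 kcal/mol: both count as about the same as in the gas phase. In SMD acetonitrile raises the barrier by 1.1 kcal/mol and toluene raises it by 1.1 kcal/mol. Between the conductor-like model and SMD the barrier differs most for toluene: by 0.8 kcal/mol, SMD's being the higher.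

Charges are IAO charges. The labelled atoms are the carbons C1, C2, C4, C5, C7 and C9 as drawn: C4-C7 and C2-C5 break, C4-C9 and C1-C2 rise to double bonds, C9-C1 drops to a single bond, and C5-C7 rises to a triple bond. At the transition state the labelled atoms bear 0.11 e more charge, signs aside, than at the reactant end of the path. In every 100 of the 2,962 steps computed alike whose labelled atoms bear over 0.10 e more charge, signs aside, at the transition state, acetonitrile in the conductor-like model lowers the barrier in 71, raises it in 9 and leaves it about the same in 20: this step belongs to the 20 with about the same barrier; in SMD acetonitrile raises this step's barrier.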